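The bonds that have to be made and broken are read from the atom labels in `[CH2:5]=[N+:8]=[N-:2].c1ccc([C:6](c2ccccc2)=[S:7])cc1>>c1ccc([C:6]2(c3ccccc3)[N:2]=[N:8][CH2:5][S:7]2)cc1`. As drawn, from left to right, this step is a 1,3-dipolar cycloaddition of a diazo compound to a thiocarbonyl group. The other way round in which these two partners could join is not computed here, so this calculation says nothing on which way round is preferred. The left side holds two molecules. One is diazomethane, a chain of three heavy atoms: C5 carries two hydrogens and a double bond to N8, and N8, with a formal plus charge, carries a double bond to the terminal N2, which has a formal minus charge. The other is thiobenzophenone, in which C6 bears two phenyl rings and a double bond to S7, and S7 has no other neighbour. The right side holds one molecule, built on a five-membered ring of one sulfur, two nitrogens and two carbons. Two bonds form, and each joins one starting molecule to the other. C5-S7 is a new bond from the carbon end of the diazo chain to the sulfur. N2-C6 is a new bond from the nitrogen end of the chain to the thiocarbonyl carbon. No bond breaks outright; what goes is one of the two links in each of two double bonds. C5-N8 drops to a single bond, and S7-C6 drops to a single bond. In the ring, C6 has four neighbours: the two phenyl rings, N2 and S7. C5 is a methylene carbon between S7 and N8. N2 and N8 stand next to each other, linked by a double bond, and the formal charges of the diazo chain are gone. Each reaction energy is taken between the separate, relaxed molecules of the two sides; one set of geometries, optimised at B3LYP-D3(BJ)/def2-SVP, serves both levels; all energies are electronic energies in the gas phase. This step's reaction energy reads -22.8 kcal/mol at B3LYP-D3(BJ)/def2-SVP and -20.2 kcal/mol at B3LYP-D3(BJ)/def2-TZVP; the shift is +2.6 kcal/mol. Within the class, over 71 counted steps, the median shift is +3.5 kcal/mol and eight of ten fall between +2.7 kcal/mol and +4.6 kcal/mol; this step is not among those counted; it lies under that span. With a further step of this class in hand, add 3.5 kcal/mol to the value at B3LYP-D3(BJ)/def2-SVP, and the result estimates its reaction energy at B3LYP-D3(BJ)/def2-TZVP, with a margin of 1.1 kcal/mol, as far as that span reaches from the median; such a margin covers the move from one level to the other and says nothing of the error left at the second. This step by the rule: -22.8 kcal/mol plus 3.5 kcal/mol comes to -19.3 kcal/mol; the calculation at B3LYP-D3(BJ)/def2-TZVP has -20.2 kcal/mol, 0.9 kcal/mol away, inside the margin; a step beyond the span's end nearer the median can still lie inside the margin, which is the span's longer side. On the same geometries the more reliable ωB97M-V/def2-TZVP gives this step a reaction energy of -30.3 kcal/mol.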